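Let us start with what the drawing tells us. The diene `[CH2:9]=[CH:5]/[CH:3]=[CH:1]/N(C)C` carries a dimethylamino group on C1, and its chain runs through C3 and C5 to the unsubstituted methylene end C9. The alkene `C/[CH:2]=[CH:6]/[N+](=O)[O-]` has a methyl group on C2 and a nitro group on C6. In the product `C[C@@H:2]1[C@H:1](N(C)C)[CH:3]=[CH:5][CH2:9][C@H:6]1[N+](=O)[O-]` we find a six-membered carbocycle. The amino-bearing carbon C1 is joined to the methyl-bearing C2, and the methylene C9 is joined to the nitro-bearing C6.

Now we count the changes. C9-C6 forms and C1-C2 forms. C5-C3 rises to a double bond. C9-C5 drops to a single bond, C3-C1 drops to a single bond, and C6-C2 drops to a single bond. At the saddle point the reacting atoms form a ring of six atoms, and the approach we have here is exo.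

The saddle point and the minima on both sides of it were optimised at B3LYP-D3(BJ)/def2-SVP; every other level we bring in is a single point on those geometries. We settle the convention for the energies: unless something else is named, an energy here is an electronic energy at B3LYP-D3(BJ)/def2-SVP in the gas phase, and a barrier is counted from the separated molecules.

What do we want to know? How high is the barrier at the level that found the geometries? What does keeping the method and changing the basis set do to that number? And what does keeping the basis set and changing the method do to it?

We take the shifts before the barriers. For the change of basis set, set against B3LYP-D3(BJ)/def2-SVP, B3LYP-D3(BJ)/def2-TZVP//B3LYP-D3(BJ)/def2-SVP raises the barrier, counted from the separated molecules, by 5.2 kcal/mol, both in electronic energy in the gas phase. For the other single point, set against B3LYP-D3(BJ)/def2-SVP, ωB97X-D/def2-SVP//B3LYP-D3(BJ)/def2-SVP raises the barrier, counted from the separated molecules, by 3.3 kcal/mol, both in electronic energy in the gas phase.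

Now we write the barriers themselves on the board, in the same order of levels: on the geometries optimised at B3LYP-D3(BJ)/def2-SVP, the saddle point's and those of the minima on both sides, the barrier in electronic energy above the separated molecules in the gas phase comes to 11.4 kcal/mol at B3LYP-D3(BJ)/def2-SVP, 16.5 kcal/mol at B3LYP-D3(BJ)/def2-TZVP and 14.6 kcal/mol at ωB97X-D/def2-SVP.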